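In `[H]/[N:5]=[CH:2]/[C:7]1(C)O[CH:6]1O` the imine nitrogen N5 carries one hydrogen and is doubly bonded to C2, and C2 is attached to C7. C7 is a member of a three-membered ring made of C7, an oxygen atom and C6; it also bears a methyl group, while C6 bears a hydroxyl group and one hydrogen. The second reactant is dihydrogen, `[H][H]`. The product `C/[C:7](O[CH2:6]O)=[CH:2]\[NH2:5]` has an open chain: the ring oxygen still links C7 and C6, C6 holds Ha, and N5 holds Hb as part of an amino group.

Reading the two sides against each other gives the list of changes. Hb-Ha breaks, and so does C6-C7, the carbon-carbon bond of the small ring. C6-Ha forms and N5-Hb forms. N5-C2 drops to a single bond, and C7-C2 rises to a double bond. The atoms Ha, C6, C7, C2, N5 and Hb are all involved in one step, and at the saddle point the reacting atoms form a ring of six atoms.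

How high is the barrier for splitting dihydrogen across this chain, and how does the number depend on the level at which the energy is evaluated? The saddle point and the minima on both sides were optimised at B3LYP-D3(BJ)/def2-SVP; every other level is a single point on those structures. For what comes next, the level is B3LYP-D3(BJ)/def2-SVP in the gas phase and the energies are given in electronic energy, unless something else is named; a barrier is counted from the separated molecules.

At the geometry's own level the calculation gives a barrier of 57.4 kcal/mol in electronic energy above the separated molecules at B3LYP-D3(BJ)/def2-SVP in the gas phase. With the dispersion term left out, the result is a barrier of 60.6 kcal/mol in electronic energy above the separated molecules at B3LYP/def2-SVP//B3LYP-D3(BJ)/def2-SVP in the gas phase. The next level yields a barrier of 64.0 kcal/mol in electronic energy above the separated molecules at M06-2X/def2-TZVP//B3LYP-D3(BJ)/def2-SVP in the gas phase. The remaining level returns a barrier of 63.9 kcal/mol in electronic energy above the separated molecules at ωB97M-V/def2-TZVP//B3LYP-D3(BJ)/def2-SVP in the gas phase.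

What does each change of level amount to against the geometry's own level? As computed, at B3LYP-D3(BJ)/def2-SVP, in electronic energy, the D3(BJ) dispersion term lowers the barrier, counted from the separated molecules, by 3.1 kcal/mol. For the two other levels, going from B3LYP-D3(BJ)/def2-SVP to M06-2X/def2-TZVP//B3LYP-D3(BJ)/def2-SVP, in electronic energy in the gas phase, raises the barrier, counted from the separated molecules, by 6.6 kcal/mol. Finally, going from B3LYP-D3(BJ)/def2-SVP to ωB97M-V/def2-TZVP//B3LYP-D3(BJ)/def2-SVP, in electronic energy in the gas phase, raises the barrier, counted from the separated molecules, by 6.5 kcal/mol.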